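Next to the reacting atoms of `O=[C:8]([CH:7]=[N+:9]=[N-:5])[CH2:6]CC(F)(F)F` stand a carbonyl oxygen, a diazo group and a methylene chain. C8 is the carbonyl carbon: it bears the oxygen and is bonded to two carbons, C7 and C6. C7 carries one hydrogen and the diazo group, whose inner nitrogen N9 bears the formal positive charge and whose terminal nitrogen N5 bears the formal negative charge. C6 is a methylene carbon; its other neighbour is a second methylene carbon, and that one carries the trifluoromethyl group. The molecule is an open chain with no ring. The reaction as drawn is `O=[C:8]([CH:7]=[N+:9]=[N-:5])[CH2:6]CC(F)(F)F>>[N:5]#[N:9].O=[C:8]=[CH:7][CH2:6]CC(F)(F)F`. As drawn, from left to right, this step is a Wolff rearrangement. One molecule enters and two leave. One bond forms, C6-C7, and two break, C6-C8 and C7-N9. The methylene end of the chain and the trifluoromethyl group beyond it keep all their own bonds, apart from those at C6. C7-N9 is the bond that joins the carbon skeleton to the diazo nitrogens; when it is lost, N9 and N5 depart as `[N:5]#[N:9]`, in which N9-N5 is a triple bond where the reactant has a double bond. C6-C8 is the bond that holds the methylene carbon on the carbonyl carbon. The organic product is the ketene `O=[C:8]=[CH:7][CH2:6]CC(F)(F)F`: new in it are the C6-C7 bond and the double bond C8-C7, so that C8 now bears the oxygen and C7 through two double bonds, and C7 bears its hydrogen and C6.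

Geometries from B3LYP-D3(BJ)/def2-SVP; on them electronic energies in the gas phase, barriers from the reactant at its lowest located minimum. The barrier of this step: 44.9 kcal/mol at B3LYP/def2-SVP; 44.9 kcal/mol at B3LYP-D3(BJ)/def2-SVP; the move, 0.0 kcal/mol. The class's own record, 97 steps computed alike: a median move of 0.0 kcal/mol, eight of ten from -0.7 kcal/mol to +0.8 kcal/mol: this step lies inside that span. A small median move, 0.0 kcal/mol: on a next step of this class computed alike allow for 0.8 kcal/mol around the barrier at B3LYP/def2-SVP with the median added: so near the sum came to the barrier at B3LYP-D3(BJ)/def2-SVP in eight of ten or more of these steps. On this step itself 44.9 kcal/mol with the median added gives 44.9 kcal/mol, 0.0 kcal/mol from the 44.9 kcal/mol at B3LYP-D3(BJ)/def2-SVP: within that allowance. On the same geometries the more reliable ωB97M-V/def2-TZVP gives this step a barrier of 34.8 kcal/mol.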